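`CC(C)[S@@:1]([CH2:2][CH:6]=[CH2:5])=[O:4]`

Which bonds does this allyl isopropyl sulfoxide make and break on the way to its product?

Start at the sulfur: S1 carries an isopropyl group, the oxygen O4 and the methylene carbon C2, and it is drawn as a stereocentre. C2 is bonded to C6, and C6 is double-bonded to the terminal methylene carbon C5. The step as drawn is `CC(C)[S@@:1]([CH2:2][CH:6]=[CH2:5])=[O:4]>>CC(C)[S:1][O:4][CH2:5][CH:6]=[CH2:2]`. The step drawn here, read from left to right, is a [2,3]-sigmatropic rearrangement of an allylic sulfoxide or selenoxide (the Mislow-Evans type).

The reactant is an open-chain sulfoxide, with O4 double-bonded to S1. The product is an open-chain sulfenate ester, in which S1 bears no stereo mark and O4 links S1 to an allyl group through C5. On the product side, C5-O4 is the new bond, and C2-S1 is gone. S1-O4 drops to a single bond, C6-C2 rises to a double bond, and C5-C6 drops to a single bond. C2 is now the terminal methylene carbon of the product.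

Reaction energies are differences between the reactant and the product, each at its lowest located minimum; one set of geometries, optimised at B3LYP-D3(BJ)/def2-SVP, serves both levels; the comparison is of electronic energies in the gas phase. From B3LYP-D3(BJ)/def2-SVP to ωB97M-V/def2-TZVP this step's reaction energy goes from -7.8 kcal/mol to 2.1 kcal/mol; the shift is +9.9 kcal/mol; the reaction energy's sign turns between the two levels. Over 139 counted steps of this class, shifts run from +2.1 kcal/mol to +10.7 kcal/mol in eight cases of ten, with a median of +8.8 kcal/mol; among those counted, this step lies inside that span. For a further step of this class, add 8.8 kcal/mol to the value at B3LYP-D3(BJ)/def2-SVP, and the result estimates its reaction energy at ωB97M-V/def2-TZVP, with a margin of 6.7 kcal/mol, as far as that span reaches from the median; what the margin covers is the shift's spread among the counted steps, not the error of either level. Applied to this step, the rule turns -7.8 kcal/mol into 1.0 kcal/mol (plus 8.8 kcal/mol); the calculation at ωB97M-V/def2-TZVP has 2.1 kcal/mol; 1.1 kcal/mol apart, inside the margin.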